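Which bonds have to be made and broken in `C[N+:5](C)([O-:9])[CH2:6][C:8]#[C:4]C1CC1>>C[N:5](C)[O:9][C:4](C1CC1)=[C:8]=[CH2:6]`, and what does the barrier of this step look like?

As drawn, from left to right, this step is a [2,3] shift of propargylamine N-oxides to O-allenyl hydroxylamines.

Start with the two bonds that the drawing changes outright: C4-O9 forms and C6-N5 breaks. In the reactant, N5 is a tetravalent nitrogen with a formal positive charge. It carries two methyl groups, the oxygen O9 with a formal negative charge, and the methylene carbon C6. From C6 the chain runs to C8, and C8 is joined by a triple bond to C4, which bears a cyclopropyl group, a ring of three carbons.

Now look at the product. O9 stands between N5 and C4, and N5 is a neutral nitrogen with three single bonds. C4 holds O9, the cyclopropyl group and a double bond to C8. C8-C6 rises to a double bond, and C4-C8, drawn triple on the left, is drawn double on the right. C6 ends as a terminal methylene, and C4, C8 and C6 make up an allene with C8 at its centre.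

Every structure stays as optimised in the gas phase; a solvent model changes the energy alone; barriers are told in electronic energy, at B3LYP-D3(BJ)/def2-SVP; a barrier is counted from the reactant at its lowest located minimum.

This step's barrier is 18.9 kcal/mol in a conductor-like polarizable continuum model of acetonitrile and 17.4 kcal/mol in the SMD (solvation model based on density) continuum model of acetonitrile: the change of model shifts the barrier by -1.5 kcal/mol.

Among the steps counted for the class, 36 in all, the barrier shifts by a median of -1.1 kcal/mol, in eight of ten steps by -1.7 kcal/mol to -0.8 kcal/mol; this step does not belong to those counted and lies within that span.

Where a further step of this class comes in, the class's rule gives that step's barrier in the SMD model of acetonitrile as the one in the conductor-like model of acetonitrile less 1.1 kcal/mol; the margin on that is 0.6 kcal/mol (so far does the span reach from its median); such a margin leaves each model's own error aside; the margin of this class is larger than half of its median shift (0.6 kcal/mol against 1.1 kcal/mol): in eight of ten counted steps the barrier shifts the same way, by -1.7 kcal/mol at one end and -0.8 kcal/mol at the other, so the class gives the direction and not the size.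

Carried out on this step, the rule gives 18.9 kcal/mol less 1.1 kcal/mol, that is 17.8 kcal/mol; the calculation in the SMD model of acetonitrile gives 17.4 kcal/mol; the gap, 0.4 kcal/mol, lies inside the margin; the barrier in the conductor-like model of acetonitrile, left as it is, lies 1.5 kcal/mol from the value computed in the SMD model of acetonitrile. On the same geometries the more reliable ωB97M-V/def2-TZVP puts this step's gas-phase barrier 10.3 kcal/mol higher than B3LYP-D3(BJ)/def2-SVP does.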